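`C[CH:7]=[O:6].[H]/[N:9]=[C:1](/C)O`

On the carbonyl carbon C7 sit a methyl group and a hydrogen, with O6 doubly bonded to it; on C1, doubly bonded to N9, sit a methyl group and a hydroxyl group, and N9 carries one hydrogen: `C[CH:7]=[O:6].[H]/[N:9]=[C:1](/C)O>>C[CH:7]1[O:6][C:1](C)(O)[NH:9]1`. This step is classed by the bonds that change in it: a carbon-nitrogen bond forms, a carbon-oxygen bond forms, a carbon-nitrogen double bond becomes a single bond and a carbon-oxygen double bond becomes a single bond; the other members are steps that start from two molecules, taken from a public data set and computed anew, that share this pattern. The class takes in which changing bonds share an atom and leaves out all else in a structure; in size the members go up to 9 non-hydrogen atoms.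

Which two molecules meet? The one with the carbon-oxygen double bond, `CC=O`, is acetaldehyde. The one with the carbon-nitrogen double bond, `[H]/N=C(/C)O`, is acetimidic acid, the imidic acid form of acetamide.

Which atoms pair up across the two molecules? The nitrogen end of one double bond meets the carbon end of the other, and the oxygen end of that second double bond meets the remaining carbon. N9-C7 forms and C1-O6 forms in the same step, C7-O6 drops to a single bond and C1-N9 drops to a single bond. At the saddle point the reacting atoms make up a ring of four atoms.

What does the product hold that neither molecule had? In `C[CH:7]1[O:6][C:1](C)(O)[NH:9]1` a new ring links C1 and C7 through O6 and through N9. C1 now bears four single bonds, to the hydroxyl group, the methyl group, O6 and N9, and C7 bears four as well, to the methyl group, a hydrogen, O6 and N9.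

On geometries from B3LYP-D3(BJ)/def2-SVP throughout: electronic energies in the gas phase, with barriers from the separated molecules. 36.7 kcal/mol at M06-2X/def2-TZVP, 35.3 kcal/mol at ωB97M-V/def2-TZVP: this step's barrier moves by -1.4 kcal/mol between the two. Eight of ten of the 88 steps of its class computed alike show a move between -2.3 kcal/mol and -0.9 kcal/mol, with a median of -1.5 kcal/mol: this step lies inside that span. What carries over to a next step computed alike is the barrier at M06-2X/def2-TZVP plus the class's median, with an allowance of 0.8 kcal/mol, as an estimate of the barrier at ωB97M-V/def2-TZVP: eight of ten or more of the counted steps lay inside. Left as it stands, this step's 36.7 kcal/mol at M06-2X/def2-TZVP lies 1.4 kcal/mol from its barrier at ωB97M-V/def2-TZVP; the sum with the median, 35.2 kcal/mol, is 0.1 kcal/mol off, within the allowance. This step is one of the 88 steps counted.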